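The forecaster's first thought concerned the tetrazine ring in `[n:1]1[n:7][c:2]([n:11][n:6][c:8]1C)-c1ccc(cc1)C(=O)N[C@H]1[C@@H](C)CN(O)C1=O.[CH:3]1=[CH:10][C@H]2CC[C@@H]1C2>>c1cc(ccc1C(=O)N[C@H]1[C@@H](C)CN(O)C1=O)[C@@:2]12[N:11]=[N:6][C@@:8]([N:1]=[N:7]1)([C@H:10]1[C@@H:3]2[C@H]2C[C@@H]1CC2)C`. The forecaster reasoned that this electron-poor ring would accept electron density from the alkene C3-C10 at its two ring carbons, C2 and C8. The forecaster was shown the structures, the bonds that change, the method and the questions, but no number.

This is a cycloaddition of an alkene to a tetrazine, as far as the bicycle that still holds nitrogen. Two bonds form, C2-C3 and C8-C10. C2 carries the benzene ring with its amide, C8 carries the methyl group, and C3 and C10 are the alkene carbons of the norbornene. In the product, N1-N7 and N11-N6 are drawn as double bonds, and C3-C10 turns into a single bond.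

The forecaster thought that the alkene carbons of the norbornene would bend easily, and that this would help the addition. It judged the norbornene to be no especially reactive partner, however. The forecaster reasoned that the methyl group would act as a mild donor and the aryl group as a mild acceptor. It concluded that the ring would be only moderately activated. The forecaster argued that the barrier would also have to pay back the attraction of the bound pair. The forecaster concluded with a single figure for the barrier.

For the two new bonds, the forecaster reasoned that the symmetric alkene would leave only the two ring substituents to make any difference between them. The forecaster thought that C2 would keep its conjugation with the benzene ring and resist bending. The smaller methyl-bearing C8 should bend sooner. The forecaster expected C8-C10 to be a little further formed than C2-C3, and it settled on one length for each.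

The origin of energies and coordinates is OrbMol v2 (a neural network potential). The potential was built to copy ωB97M-V/def2-TZVPD. A small network trained on like steps at the potential's target DFT level corrected both geometries and energies. Gas-phase electronic energy is meant, counted from the complex of the two partners.

For this addition the calculation gives a barrier of 15.0 kcal/mol. The blind forecast of 15.0 kcal/mol for the barrier came out right to the printed digit. The step as drawn has an energy change of -22.1 kcal/mol from the first minimum to the last. The barrier is counted from a single arrangement and conformer of the partners, and a lower one may exist.

Next comes the electronic picture of the saddle point. GFN2-xTB supplied charges and Wiberg bond orders. The substrate has taken up electron density at the transition state, and the norbornene has given up electron density at the transition state. Around C2 the ring bonds show a bond order of 1.22 for N7-C2 at the saddle and a bond order of 1.25 for C2-N11. Around C8 the computed structure has a bond order of 1.22 for C8-N1 and a bond order of 1.25 for C8-N6. The two nitrogen-nitrogen bonds carry a bond order of 1.56 for N1-N7 and a bond order of 1.51 for N11-N6. The alkene bond stands at a bond order of 1.52 for C3-C10. The new bonds appear with a bond order of 0.26 for C2-C3 and a bond order of 0.30 for C8-C10.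

In the product, the two new bonds are single bonds, with a C2-C3 separation of 1.56 Å at the product end and C8-C10 measuring 1.55 Å at the path's product end.

That leaves the geometry of the saddle point itself. The optimised structure shows C2-C3 measuring 2.20 Å at the saddle point. The forecast of 2.24 Å for C2-C3 ended up 0.04 Å too long. For the other new bond, the computation returns C8-C10 measuring 2.15 Å at the transition state. The forecast of 2.18 Å for C8-C10 ended up 0.03 Å too long.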